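The step under discussion is `[Rh+2:4]<-1<-2<-3<-4(<-[n:6]5ncccc5-c5[cH:3]c(-c6cccc7c6cncc7)nn5CC)(<-[c]5([c]4(C)[c]3(C)[c]1(C)[c-]25C)C)[O:2]C(C(C)(C)C)=[O:5]>>[Rh+2:4]<-1<-2<-3<-45(<-[c]6(C)[c]4([c-]3(C)[c]2([c]16C)C)C)(<-[n:6]1c(cccn1)-c1[c:3]5c(-c2cccc3ccncc32)nn1CC)<-[O:2]=C([OH:5])C(C)(C)C`. As drawn, Rh4-C3 and H3-O5 form, and C3-H3 breaks. The step is a carbon-hydrogen cleavage at rhodium in which a bound carboxylate takes the hydrogen. An arrow shows a ligand atom that lends electrons to the metal, and neighbouring carbons with arrows are held side-on as one unit. In the starting complex Rh4 carries pentamethylcyclopentadienyl and pivalate. The pivalate sits on the metal through O2, while O5 stays free and faces the pyrazole ring. N6 of the diazine ring is a further donor to Rh4. C3, the pyrazole carbon that carries H3, lies between the carbon bearing the diazine ring and the carbon bearing the isoquinolinyl group, and an ethyl group sits on the adjacent ring nitrogen at the far side of the diazine-bearing carbon. It is not drawn, but at the start C3 is in contact with Rh4. In the end form, Rh4, N6, two carbons and C3 make a five-membered ring, and pivalic acid remains on the metal through its carbonyl oxygen O2, with the former H3 on O5. Behind both energies and geometries stands the neural network potential OrbMol v2.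

A blind forecast came first; it had a note on the starting form, the drawing and the kind of step, and no number. The forecaster took the metal for an electron-poor cationic centre, with N6 directing C3 into a compact metallacycle and O5 free to act as an internal base in a concerted six-membered transfer of H3. Contact between C3 and Rh4 seemed to have paid for much of the pre-organisation, leaving the stretch of C3-H3 and the rotation of the carboxylate as the main cost. The electron-rich pyrazole position and the strong base argued for a moderate barrier, while the isoquinolinyl neighbour crowding C3 and the ring on the metal, along with the loss of the starting contact, argued against a very low one. For the reaction energy, the forecaster set the strong new Rh4-C3 bond and the retained pivalic acid against the poorer donation of a neutral acid to the cation, and judged that these nearly cancelled, with a slight downhill drift. The saddle point was pictured as fairly central and a little late in metal-carbon bonding, with Rh4-C3 nearly formed and C3-H3 clearly stretched.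

OrbMol v2 was fitted to ωB97M-V/def2-TZVPD, and a small network trained at that level on like steps corrected its electronic energies. The whole carries one positive charge overall, and the counterion was left out. Barriers start from the first minimum, in gas-phase electronic energy. The profile opens with a climb of 10.3 kcal/mol to the saddle point. One starting conformer stands behind the barrier. The barrier starts from the form with a free carboxylate arm, not from the chelate. The guess for the barrier, 13.0 kcal/mol, was 2.7 kcal/mol too high. Counted from the start, the final form is 2.3 kcal/mol lower, and the guess for the end minus the start, -2.0 kcal/mol, turned out 0.3 kcal/mol too high. The profile also holds an activation barrier of 12.6 kcal/mol for the way back. Electronic energies hold no zero-point energy, and a hydrogen moves in this step.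

The geometries follow the same path. Rh4-C3 is 2.50 Å in the first minimum, 2.20 Å at the saddle point and 2.05 Å in the second minimum. For Rh4-C3 at the saddle the guess, 2.20 Å, equals what was computed. C3-H3 is 1.08 Å in the first minimum and 1.35 Å at the transition state. The guess for C3-H3 in the transition structure, 1.34 Å, turned out 0.01 Å too short. H3-O5 moves from 1.28 Å at the saddle to 0.99 Å in the second minimum. At the saddle point the angle C3-H3-O5 comes to 170°. Rh4-O2 moves from 2.06 Å in the first minimum to 2.10 Å at the saddle and to 2.17 Å in the second minimum. At the saddle point the angle N6-Rh4-C3 is 77°, in the second minimum 77°. The angle O2-Rh4-C3 measures 97° in the transition structure.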